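How do I read this step from its structures, and what margin should I keep on a further step of its class?

Start with the drawing, `[N-:9]=[N+:7]=[O:3].CC[C:1]1=[CH:5]CCCC1>>CC[C@:1]12CCCC[C@H:5]1[N:9]=[N:7][O:3]2`: an ethyl group sits on C1, and C5, the other end of the double bond, carries one hydrogen. The step drawn here, read from left to right, is a 1,3-dipolar cycloaddition of nitrous oxide to an alkene.

Take the left side molecule by molecule. Nitrous oxide is a chain of three atoms, N9, N7 and O3, with N7 in the middle, and it is drawn with a formal positive charge on N7 and a formal negative charge on N9. Its partner is a six-membered carbon ring with one double bond, between C1 and C5, and each of these two carbons also has a ring methylene group beside it. The right side is a single molecule with two rings that share C1 and C5: the six-membered carbon ring and a new five-membered ring of C1, O3, N7, N9 and C5. Two bonds form: O3-C1, at the carbon with the ethyl group, and N9-C5, at the carbon with the hydrogen. C1-C5 drops to a single bond, and so does O3-N7. The product carries no formal charges, and both C1 and C5 are drawn as stereocentres.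

The comparison is of electronic energies in the gas phase; a reaction energy is the difference between the separate, relaxed molecules of the two sides; both levels are run on one set of geometries, from B3LYP-D3(BJ)/def2-SVP. The reaction energy of this step is -9.0 kcal/mol at B3LYP-D3(BJ)/def2-SVP, -13.7 kcal/mol at ωB97M-V/def2-TZVP; the shift is -4.7 kcal/mol. Over 284 counted steps of this class, the same change of level shifts the reaction energy by -4.8 kcal/mol in the median, by -6.0 kcal/mol to -3.9 kcal/mol in eight of ten; this step is among those counted and lies inside that span. For a further step in this class, the estimate of the reaction energy at ωB97M-V/def2-TZVP is the value at B3LYP-D3(BJ)/def2-SVP less 4.8 kcal/mol; 1.2 kcal/mol is the margin, that span's farthest reach from its median; the margin is on the shift between the two levels alone, not on how accurate either level is. On this step: -9.0 kcal/mol less 4.8 kcal/mol gives -13.8 kcal/mol; at ωB97M-V/def2-TZVP the calculation gives -13.7 kcal/mol; the difference, 0.1 kcal/mol, is inside the margin; if the 4.8 kcal/mol is left out, the gap comes to 4.7 kcal/mol.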